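The step as drawn is `COc1ccc(/C=C(\Cl)[S@@+:1](c2cc(OC)c(OC)c(OC)c2)[O-:9])cc1[O-].C([CH2:4][Br:2])=C>>C=C[CH2:4][O:9][S@@+:1](/C(Cl)=C/c1ccc(OC)c([O-])c1)c1cc(OC)c(OC)c(OC)c1.[Br-:2]`. On the left, O9 carries a formal negative charge and sits on S1, which carries a formal positive charge, a trimethoxyphenyl ring and the chlorine-bearing alkene carbon. C4 bears Br2 and is joined to a vinyl group. The substrate holds a second formally negative oxygen on its other ring, beside a methoxy group, and that oxygen keeps its charge in the product. Between the two sides, O9-C4 forms and C4-Br2 breaks, which leaves bromide as the second product. What happens here is an SN2 attack on an alkyl halide by an anion.

How high is the barrier of this step, and is that height one number or several? For a first answer, barriers start from the separate molecules, in gas-phase electronic energy, where nothing else is named. Both energies and geometries rest on OrbMol v2, which is a neural network potential. The step has a 19.8 kcal/mol barrier in electronic energy above the separate molecules. Which figure stands for free energy? The treatment of low modes after Grimme gives each vibration an entropy between that of a harmonic oscillator and that of a free rotor, closer to the rotor the softer the vibration, while zero-point energy and enthalpy stay harmonic. The same saddle point carries a 33.1 kcal/mol barrier in free energy (298 K, 1 atm, low modes after Grimme) above the separated molecules. Free energy instead of electronic energy raises the barrier measured from the isolated molecules by 13.3 kcal/mol. The barrier is that of one initial conformer.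

Now the zero of the count: from where is the barrier counted? The substrate and the allyl bromide offer two zeros, and the separated molecules are one of them. The second zero gives a 27.0 kcal/mol barrier in electronic energy above the complex of the two partners. Beside this figure stands a 27.8 kcal/mol barrier in free energy above the complex of the two partners. From the two partners' complex the electronic barrier is 7.2 kcal/mol higher than from the separated molecules. The potential was built to copy ωB97M-V in def2-TZVPD.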